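Consider the reactant end of the path, where no bond has started to change and two separate molecules stand as drawn. The step runs `CC(=O)[CH:5]=[N+:1]=[N-:2].C/[CH:8]=[CH:9]/C1CCC1>>CC(=O)[C@H:5]1[N:1]=[N:2][C@@H:8](C)[C@@H:9]1C1CCC1`. As drawn, from left to right, this step is a 1,3-dipolar cycloaddition of a diazo compound to an alkene.

In the diazo compound, C5 carries one hydrogen and a carbonyl group with a methyl group on it. C5 is joined by a double bond to N1, which in turn is joined to the terminal N2. The formal charges sit on that pair of nitrogen atoms, a positive one on N1 and a negative one on N2. In the alkene, C8 and C9 share a double bond, drawn trans; C8 carries a methyl group and C9 carries a ring of four carbon atoms.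

Reading across the arrow, two bonds form: C5-C9 and N2-C8. C5-N1 drops to a single bond, and C9-C8 drops to a single bond. N1 and N2 are drawn doubly bonded on both sides, and the formal charges are gone on the right. The product is a ring of five atoms. The carbonyl group, the methyl group and the four-membered ring take no part in the drawn bond changes. The drawing settles which atoms end up joined; the course of the path between the two ends is for the calculation to supply.

What follows is electronic energy at B3LYP-D3(BJ)/def2-SVP in the gas phase, with each barrier counted from the complex of the two partners, wherever nothing else is named. The bond orders are of Wiberg's kind, in the IAO basis and the charges are IAO charges.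

On the path, the atoms to watch are C5 and C9, and N2 and C8. 24% into the stretch of the path in which the bonds change, the electronic energy at B3LYP-D3(BJ)/def2-SVP in the gas phase stands at 18.9 kcal/mol above the complex of the two partners; C5-C9 is 2.40 Å long (bond order 0.17), N2-C8 is 2.33 Å long (0.18).

Where on the path does the transition state lie? The transition state lies at 40% of the stretch of the path in which the bonds change. How high does it stand? The climb to it amounts to a barrier of 21.5 kcal/mol at B3LYP-D3(BJ)/def2-SVP in the gas phase, in electronic energy, above the complex of the two partners. Beside that stands a barrier of 24.1 kcal/mol at ωB97M-V/def2-TZVP//B3LYP-D3(BJ)/def2-SVP in the gas phase, in electronic energy, above the complex of the two partners.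

Do C5-C9 and N2-C8 change together, or one after the other? Along the path C5-C9 and N2-C8 change together. How far have the two forming bonds come at the transition state? Early or late is judged here by the bond orders: on average the two forming bonds have come 35% of their way at the transition state (early under 40%, late over 60%), which makes it early; the place on the way, in per cent of the stretch, is a second measure. The path runs in one stage.

Now look again at C5-C9 and N2-C8. 75% into the stretch of the path in which the bonds change, the electronic energy at B3LYP-D3(BJ)/def2-SVP in the gas phase stands at 5.8 kcal/mol above the complex of the two partners; C5-C9 is 1.85 Å long (bond order 0.79), N2-C8 is 1.85 Å long (0.75). At 75% of that stretch the path is not yet at its end: the energy there lies 27.3 kcal/mol above the minimum at the product end of the path. The calculation gives a -21.5 kcal/mol reaction energy at B3LYP-D3(BJ)/def2-SVP in the gas phase, in electronic energy, between the minima at the two ends of the path. With the geometries unchanged, a better level, ωB97M-V/def2-TZVP, gives this step a reaction energy of -29.4 kcal/mol.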